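`C=C[C:8](C(=O)OC)=[N+:7]=[N-:5].N#C[C:9]#[C:4]C#N`

Student: When these two molecules join into a ring, where on the path does the top of the climb lie, and what do the two new bonds look like on the way?

Tutor: Start with the ring of atoms in which the bonds change. It has five members: C8, N7 and N5 from one molecule, C4 and C9 from the other. The three-atom partner is `C=C[C:8](C(=O)OC)=[N+:7]=[N-:5]`. In it C8 carries a vinyl group and a methyl ester group and is drawn with a double bond to N7, which bears the formal positive charge; the terminal N5 bears the formal negative charge. The two-atom partner is `N#C[C:9]#[C:4]C#N`, an alkyne whose carbons C9 and C4 each carry a cyano group.

Now read the product, `C=C[C@:8]1(C(=O)OC)[N:7]=[N:5][C:4](C#N)=[C:9]1C#N`. Two bonds form: C8-C9 is a new bond, and N5-C4 is a new bond, so the chain closes into a five-membered ring. Inside the ring, C8-N7 drops to a single bond, and C9-C4 drops to a double bond. C8 ends with four single bonds, still holding the vinyl group and the ester group. In the transition state, the ester carbonyl group is s-trans to the reacting C8-N7 double bond.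

The drawing leaves several things open. How long are the two forming bonds at different places on the path? Where does the transition state lie? How high is the barrier? Does the path have an intermediate halt?

Two conventions before any number. On the first, by bond order is meant the Wiberg bond order in the IAO basis, by charge the IAO charge. On the second, energies are given in electronic energy at B3LYP-D3(BJ)/def2-SVP in the gas phase, unless something else is named, and a barrier is counted from the complex of the two partners.

Walk from the reactant end and look at the two gaps, between C8 and C9 and between N5 and C4. In the calculation, 27% into the stretch of the path in which the bonds change, the electronic energy at B3LYP-D3(BJ)/def2-SVP in the gas phase stands at 17.2 kcal/mol above the complex of the two partners; C8-C9 is 2.36 Å long (bond order 0.18), N5-C4 is 2.35 Å long (0.16).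

Where is the top of the hill? Along the computed path, the transition state comes at 40% of the stretch of the path in which the bonds change. On its character, judged by how far the bond changes have come, the transition state is early. The height at that place comes out as a 19.0 kcal/mol barrier in electronic energy above the complex of the two partners at B3LYP-D3(BJ)/def2-SVP in the gas phase. A second energy on the same geometry gives a 19.1 kcal/mol barrier in electronic energy above the complex of the two partners at ωB97M-V/def2-TZVP//B3LYP-D3(BJ)/def2-SVP in the gas phase.

How does each new bond get on beyond the top? For the carbon-carbon contact, C8-C9 is half changed at 53% of the stretch of the path in which the bonds change. For the nitrogen-carbon contact, N5-C4 is half changed at 59% of that stretch. As for a halt on the way, the path has a single stage.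

Finally go to the product end and look at the same two bonds, now part of the closed ring, and at the energy there. At that end, 99% into the stretch of the path in which the bonds change, the electronic energy at B3LYP-D3(BJ)/def2-SVP in the gas phase stands at 18.4 kcal/mol below the complex of the two partners; C8-C9 is 1.57 Å long (bond order 0.92), N5-C4 is 1.51 Å long (1.00).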